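What sits on the reacting atoms before anything moves? The starting structure is `CC(=O)Oc1ccc(-[c:2]2[n:4][s:5][c:9](=O)[o:1]2)o1`. C2 carries a furan ring, and that furan carries an acetoxy group on the carbon across its ring oxygen. C2 is also bonded to N4 and O1. S5 sits between N4 and C9, and C9 holds a carbonyl oxygen besides O1. The heterocycle is a five-membered ring.

The whole change as drawn is `CC(=O)Oc1ccc(-[c:2]2[n:4][s:5][c:9](=O)[o:1]2)o1>>CC(=O)Oc1ccc([C:2]#[N+:4][S-:5])o1.O=[C:9]=[O:1]`. Two bonds must break, C2-O1 and S5-C9. On the product side, C2-N4 is drawn as a triple bond and C9-O1 as a double bond. The step drawn here, read from left to right, is a loss of carbon dioxide from a 1,3,4-oxathiazol-2-one to a nitrile sulfide.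

What could be said before any calculation? The forecaster reasoned that the ring would lose its delocalization before the strong new multiple bonds were complete. The forecaster judged that the crossing point should lie high. It thought the furan ring should ease the barrier slightly by stabilising positive character on C2 and N4. For the overall energy, the forecaster pictured the nitrile sulfide as a high-energy dipole. It reasoned that the release of carbon dioxide would leave the lost ring delocalization uncompensated, so the step should end uphill in electronic energy.

Now the height has to be pinned down, and a height needs a convention. Unless something else is named, an energy here is an electronic energy at ωB97M-V/def2-TZVP on geometries from B3LYP-D3(BJ)/def2-SVP in the gas phase, and a barrier is counted from the reactant at its lowest located minimum. The calculation arrives at a barrier of 41.6 kcal/mol in electronic energy above the reactant at its lowest located minimum at ωB97M-V/def2-TZVP//B3LYP-D3(BJ)/def2-SVP in the gas phase. The blind forecast of 34.0 kcal/mol for the barrier in electronic energy above the reactant at its lowest located minimum at ωB97M-V/def2-TZVP//B3LYP-D3(BJ)/def2-SVP in the gas phase was 7.6 kcal/mol too low.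

Does the choice of zero matter here? The path has a minimum of its own at the reactant end, which offers a second possible zero. That zero yields a barrier of 41.6 kcal/mol in electronic energy above the minimum at the reactant end of the path at ωB97M-V/def2-TZVP//B3LYP-D3(BJ)/def2-SVP in the gas phase.

What becomes of the height when the geometries stay and the method changes? With the saddle point and the minima on both sides kept as optimised at B3LYP-D3(BJ)/def2-SVP, the barrier in electronic energy above the reactant at its lowest located minimum in the gas phase comes to 34.7 kcal/mol at B3LYP-D3(BJ)/def2-SVP, 34.8 kcal/mol at B3LYP/6-31G(d), 40.6 kcal/mol at PBE0-D3(BJ)/def2-SVP, 38.0 kcal/mol at ωB97X-D/6-311+G(d,p) and 41.6 kcal/mol at ωB97M-V/def2-TZVP. The sceptic then compares each level with the one that supplied the geometries. Taking them in turn, going from B3LYP-D3(BJ)/def2-SVP to B3LYP/6-31G(d)//B3LYP-D3(BJ)/def2-SVP, in electronic energy in the gas phase, moves the barrier, counted from the reactant at its lowest located minimum, by 0.1 kcal/mol, which counts as about the same. Next, going from B3LYP-D3(BJ)/def2-SVP to PBE0-D3(BJ)/def2-SVP//B3LYP-D3(BJ)/def2-SVP, in electronic energy in the gas phase, raises the barrier, counted from the reactant at its lowest located minimum, by 5.9 kcal/mol. Lastly, going from B3LYP-D3(BJ)/def2-SVP to ωB97X-D/6-311+G(d,p)//B3LYP-D3(BJ)/def2-SVP, in electronic energy in the gas phase, raises the barrier, counted from the reactant at its lowest located minimum, by 3.3 kcal/mol.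

Where does the step lead? The path has a 17.7 kcal/mol reaction energy in electronic energy between the minima at the two ends of the path at ωB97M-V/def2-TZVP//B3LYP-D3(BJ)/def2-SVP in the gas phase. It also has a 7.6 kcal/mol reaction energy in electronic energy between the minima at the two ends of the path at B3LYP-D3(BJ)/def2-SVP in the gas phase. The products show a 21.8 kcal/mol reaction energy in electronic energy between the separate, relaxed molecules of the two sides at ωB97M-V/def2-TZVP//B3LYP-D3(BJ)/def2-SVP in the gas phase. The blind forecast of 11.0 kcal/mol for the reaction energy in electronic energy between the separate, relaxed molecules of the two sides at ωB97M-V/def2-TZVP//B3LYP-D3(BJ)/def2-SVP in the gas phase was 10.8 kcal/mol too low.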